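What can be read off before any energy enters? The step as drawn is `[N-:5]=[N+:7]=[O:6].Brc1ccc(C[C:2]#[CH:4])cc1>>Brc1ccc(C[c:2]2[n:5][n:7][o:6][cH:4]2)cc1`. Which end of the triple bond bears what? C4 carries a hydrogen. C2 carries a methylene group, and that methylene group leads to a benzene ring with bromine para to it. On the other partner, N5 and O6 are the end atoms and N7 is the central atom. Two bonds form, O6-C4 and N5-C2. The product has a five-membered ring of C2, N5, N7, O6 and C4, with the methylene group still on C2 and the hydrogen still on C4.

The step drawn here, read from left to right, is a 1,3-dipolar cycloaddition of nitrous oxide to an alkyne.

At the saddle point the reacting atoms form a ring of five atoms. The saddle point and the minima on both sides were optimised at B3LYP-D3(BJ)/def2-SVP, and every other level named below is a single point on those geometries. A sceptic has to ask two things of this saddle point. How high is the barrier at the level of its own geometry? And how far does that number differ at each of the other levels? Any answer needs its terms stated in advance.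

Unless the sentence names something else, read every energy as electronic energy at B3LYP-D3(BJ)/def2-SVP in the gas phase and every barrier as measured from the separated molecules.

Take the differences in turn. What does B3LYP/def2-SVP do to the barrier? From B3LYP-D3(BJ)/def2-SVP to B3LYP/def2-SVP//B3LYP-D3(BJ)/def2-SVP the barrier, counted from the separated molecules, rises by 3.9 kcal/mol; both barriers are in electronic energy in the gas phase. What, then, of a second functional, PBE0-D3(BJ)/def2-SVP? From B3LYP-D3(BJ)/def2-SVP to PBE0-D3(BJ)/def2-SVP//B3LYP-D3(BJ)/def2-SVP the barrier, counted from the separated molecules, moves by 0.6 kcal/mol: the two values count as about the same; both barriers are in electronic energy in the gas phase. And what of PBE0-D3(BJ)/def2-TZVP, where the basis set differs as well? From B3LYP-D3(BJ)/def2-SVP to PBE0-D3(BJ)/def2-TZVP//B3LYP-D3(BJ)/def2-SVP the barrier, counted from the separated molecules, rises by 2.8 kcal/mol; both barriers are in electronic energy in the gas phase.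

A shift is a difference between two numbers, and the sceptic still has to ask for the numbers themselves. How high is the barrier at each level, in the same order? The step has a barrier that comes to 23.6 kcal/mol above the separated molecules, in electronic energy at B3LYP-D3(BJ)/def2-SVP in the gas phase. Next comes a barrier that comes to 27.5 kcal/mol above the separated molecules, in electronic energy at B3LYP/def2-SVP//B3LYP-D3(BJ)/def2-SVP in the gas phase. Then the calculation finds a barrier that comes to 24.2 kcal/mol above the separated molecules, in electronic energy at PBE0-D3(BJ)/def2-SVP//B3LYP-D3(BJ)/def2-SVP in the gas phase. The last of the four is a barrier that comes to 26.4 kcal/mol above the separated molecules, in electronic energy at PBE0-D3(BJ)/def2-TZVP//B3LYP-D3(BJ)/def2-SVP in the gas phase.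

One question is left open: what energy separates the two sides of the drawn reaction, level by level? The step has a reaction energy of -45.1 kcal/mol between the separate, relaxed molecules of the two sides, in electronic energy at B3LYP-D3(BJ)/def2-SVP in the gas phase. Next comes a reaction energy of -40.7 kcal/mol between the separate, relaxed molecules of the two sides, in electronic energy at B3LYP/def2-SVP//B3LYP-D3(BJ)/def2-SVP in the gas phase. The third value is a reaction energy of -51.0 kcal/mol between the separate, relaxed molecules of the two sides, in electronic energy at PBE0-D3(BJ)/def2-SVP//B3LYP-D3(BJ)/def2-SVP in the gas phase. The last of the four is a reaction energy of -47.7 kcal/mol between the separate, relaxed molecules of the two sides, in electronic energy at PBE0-D3(BJ)/def2-TZVP//B3LYP-D3(BJ)/def2-SVP in the gas phase.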